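`C/[CH:7]=[O+:6]/[O-:1].CO/[CH:4]=[CH:2]/[N+](=O)[O-]`

What stays the same in both reactions? One partner is `C/[CH:7]=[O+:6]/[O-:1]`, with a methyl group on C7, O6 in the middle and O1 at the end. The other is an alkene with a nitro group on C2. The methoxy member runs as `C/[CH:7]=[O+:6]/[O-:1].CO/[CH:4]=[CH:2]/[N+](=O)[O-]>>CO[C@@H:4]1[O:1][O:6][C@@H:7](C)[C@H:2]1[N+](=O)[O-]`. The cyclopropyl member takes `O=[N+]([O-])/[CH:2]=[CH:4]/C1CC1` as its alkene in place of `CO/[CH:4]=[CH:2]/[N+](=O)[O-]`. In each reaction C7-C2 forms and O1-C4 forms, while C2-C4 drops to a single bond and C7-O6 drops to a single bond. The one change sits on C4, an atom that gains a bond: a methoxy group in one member, a cyclopropyl group in the other. C2, the atom next to it, gains a bond as well.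

What has to be known? What the swap does to the barrier, how each new bond stands at the transition state, and where each step ends. Energies need a convention before they mean anything: energies are given in electronic energy at ωB97M-V/def2-TZVP//B3LYP-D3(BJ)/def2-SVP in the gas phase, unless something else is named, and a barrier is counted from the separated molecules. In the calculation, going from the cyclopropyl member to the methoxy member lowers the barrier in electronic energy above the separated molecules at ωB97M-V/def2-TZVP//B3LYP-D3(BJ)/def2-SVP in the gas phase by 1.7 kcal/mol, from -8.1 kcal/mol to -9.8 kcal/mol. Does the comparison change with the method? The barrier in electronic energy above the separated molecules at B3LYP-D3(BJ)/def2-SVP in the gas phase for the methoxy member, -13.3 kcal/mol, is lower than that for the cyclopropyl member, -12.2 kcal/mol.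

Now the transition states, one bond at a time. The group stands on C4. The bond to ask about next is O1-C4. How long is it in each member? O1-C4 at the transition state of the cyclopropyl member, 2.19 Å, is shorter than that bond at the transition state of the methoxy member, 2.25 Å. And what of the bond at C2, one atom away from the carbon with the group? C7-C2 at the transition state of the methoxy member, 2.50 Å, is shorter than that bond at the transition state of the cyclopropyl member, 2.58 Å.

Distances are one measure and bond orders another: the bond orders are of Wiberg's kind, in the IAO basis, at B3LYP-D3(BJ)/def2-SVP. How much of their change in bond order have the two forming bonds made? The mean share of their change in bond order that the two forming bonds have made at the transition state of the cyclopropyl member, 20%, and that at the transition state of the methoxy member, 18%, are about the same. The transition state is early in both members. How evenly is that change shared between the two bonds? The synchronicity at the transition state of the cyclopropyl member, 0.78, is smaller than that at the transition state of the methoxy member, 0.94. Which bond has come further in the methoxy member? At the transition state of the methoxy member, O1-C4 and C7-C2 are about equally far along.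

Where does each step end? The methoxy member closes to `CO[C@@H]1OO[C@@H](C)[C@H]1[N+](=O)[O-]`, and the cyclopropyl member closes to `C[C@@H]1OO[C@@H](C2CC2)[C@@H]1[N+](=O)[O-]`. For these two rings, the reaction energy in electronic energy between the separate, relaxed molecules of the two sides at ωB97M-V/def2-TZVP//B3LYP-D3(BJ)/def2-SVP in the gas phase for the cyclopropyl member, -65.6 kcal/mol, is higher than that for the methoxy member, -67.3 kcal/mol.

Does the C7-C2 distance at the transition state go along with the barrier in this pair? In this pair the lower barrier in electronic energy above the separated molecules at ωB97M-V/def2-TZVP//B3LYP-D3(BJ)/def2-SVP in the gas phase goes with the shorter C7-C2 distance at the transition state.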